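Starting with the groups on and next to the reacting atoms in `C=C/[CH:4]=[N+:6](\C)[CH2-:5].CO[CH:2]=[CH2:3]>>C=C[C@@H:4]1[N:6](C)[CH2:5][CH2:3][C@H:2]1OC`: C4 carries a vinyl group and one hydrogen, C5 is a methylene end, and N6 between them carries a methyl group. As drawn, from left to right, this step is a 1,3-dipolar cycloaddition of an azomethine ylide to an alkene. The ylide `C=C/[CH:4]=[N+:6](/[CH2-:5])C` is drawn with a formal positive charge on N6, a formal negative charge on C5 and a double bond between C4 and N6. The alkene `[CH2:3]=[CH:2]OC` is methyl vinyl ether: C2 bears the methoxy group and one hydrogen, and C3 is a terminal methylene. Two bonds form, C4-C2 and C5-C3. The first joins the vinyl-bearing carbon to the methoxy-bearing carbon, the second joins the two methylene ends. C4-N6 drops to a single bond, and C2-C3 drops to a single bond. The product `C=C[C@H:4]1[C@H:2](OC)[CH2:3][CH2:5][N:6]1C` is a five-membered ring containing N6, with stereocentres at C4 and C2 and no formal charges. At the saddle point the reacting atoms form a ring of five atoms, and the transition state is exo, with methoxy as the reference group. As its zero a barrier has the separated molecules; a solvent model enters by single points alone, on the geometries optimised in the gas phase; all barriers rest on electronic energies from B3LYP-D3(BJ)/def2-SVP. The barrier of this step is 2.1 kcal/mol in the gas phase, 2.9 kcal/mol in a conductor-like polarizable continuum model of toluene: a change of +0.8 kcal/mol. Among the steps counted for the class, 112 in all, the barrier shifts by a median of +1.3 kcal/mol, in eight of ten steps by +1.0 kcal/mol to +1.9 kcal/mol; this step, itself counted, lies below that span. Should a further step of the class come up, the barrier in the gas phase plus 1.3 kcal/mol serves as the estimate of the one in the conductor-like model of toluene; the margin on that is 0.6 kcal/mol, the span's greatest distance from the median; no error of a continuum model is in that margin, only the spread of the shift. On the present step 2.1 kcal/mol plus 1.3 kcal/mol comes out at 3.4 kcal/mol; the calculation in the conductor-like model of toluene gives 2.9 kcal/mol, a distance of 0.5 kcal/mol, inside the margin; had nothing been added, 0.8 kcal/mol would lie between the two; the margin goes by the span's longer side, so a step past the end that lies nearer the median may still be inside it.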